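Structures first. Here is the step as drawn: `C[C:4]1=[CH:7]CC[CH:5]=[CH:6]1.C1COC([CH:3]=[O:2])O1>>C[C:4]1=[CH:6][C@H:5]2CC[C@@H:7]1[O:2][C@H:3]2C1OCCO1`. The diene sits in a six-membered ring. C4 carries the methyl group and stands beside C7. C6 carries only hydrogen and stands beside C5. Two methylene groups bridge C5 and C7. On the aldehyde, C3 is the carbonyl carbon and O2 is its oxygen. C3 also carries a dioxolane ring, so that ring sits directly on a reacting atom. As drawn, from left to right, this step is a hetero-Diels-Alder reaction of a diene with a heterodienophile.

I read the bonds off the two sides and commit to them. C5-C3 forms. C7-O2 forms. C3-O2 drops to a single bond. C5-C6 and C4-C7 drop to single bonds. C6-C4 rises to a double bond. At the transition state the reacting atoms form a ring of six atoms, and this transition state is endo.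

Two questions are open. How high is this saddle point? How far does its number shift when I change the kind of energy?

I fix my ground now: what follows is electronic energy at ωB97M-V/def2-TZVP on geometries from B3LYP-D3(BJ)/def2-SVP in the gas phase, with each barrier counted from the separated molecules, wherever nothing else is named. The calculation finds a barrier of 17.3 kcal/mol at ωB97M-V/def2-TZVP//B3LYP-D3(BJ)/def2-SVP in the gas phase, in electronic energy, above the separated molecules. That is my starting number.

Zero-point energy is the vibrational energy that a molecule keeps even at the bottom of its potential well. With that term included, the step has a barrier of 19.3 kcal/mol at ωB97M-V/def2-TZVP//B3LYP-D3(BJ)/def2-SVP in the gas phase, in electronic energy with zero-point energy, above the separated molecules. Enthalpy is my next stop, and there the step shows a barrier of 18.5 kcal/mol at ωB97M-V/def2-TZVP//B3LYP-D3(BJ)/def2-SVP in the gas phase, in enthalpy, above the separated molecules. I move on to free energy and write down a barrier of 32.9 kcal/mol at ωB97M-V/def2-TZVP//B3LYP-D3(BJ)/def2-SVP in the gas phase, in free energy (harmonic, 1 atm), above the separated molecules. Next I switch the treatment of the low modes, and the step carries a barrier of 33.4 kcal/mol at ωB97M-V/def2-TZVP//B3LYP-D3(BJ)/def2-SVP in the gas phase, in free energy (low modes after Grimme, 1 atm), above the separated molecules.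

One setting remains, the standard state. With harmonic modes, I note a barrier of 31.0 kcal/mol at ωB97M-V/def2-TZVP//B3LYP-D3(BJ)/def2-SVP in the gas phase, in free energy (harmonic, 1 M), above the separated molecules. With the low modes after Grimme, I reach a barrier of 31.5 kcal/mol at ωB97M-V/def2-TZVP//B3LYP-D3(BJ)/def2-SVP in the gas phase, in free energy (low modes after Grimme, 1 M), above the separated molecules.

Where does the step lead? The product lies at a reaction energy of -20.8 kcal/mol at ωB97M-V/def2-TZVP//B3LYP-D3(BJ)/def2-SVP in the gas phase, in electronic energy, between the minima at the two ends of the path. The path closes on a reaction energy of -17.7 kcal/mol at B3LYP-D3(BJ)/def2-SVP in the gas phase, in electronic energy, between the minima at the two ends of the path.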